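`C/[N+:3]([O-:8])=[CH:2]/c1ccccc1Cl.C/[CH:1]=[CH:5]/C=O`

The ring where the bonds change has five atoms at the saddle point: C1, C5, C2, N3 and O8. As drawn, the step is `C/[N+:3]([O-:8])=[CH:2]/c1ccccc1Cl.C/[CH:1]=[CH:5]/C=O>>C[N:3]1[O:8][C@H:1](C)[C@@H:5](C=O)[C@@H:2]1c1ccccc1Cl`. The step drawn here, read from left to right, is a 1,3-dipolar cycloaddition of a nitrone to an alkene.

Reading the left side: the nitrone has a methyl group and a formal positive charge on N3, O8 on N3 with a formal negative charge, and a double bond from N3 to C2. C2 carries a benzene ring with chlorine on the carbon next to the point of attachment. The alkene has a double bond C5-C1, a methyl group on C1 and a formyl group on C5. On the right side, two bonds form: C2-C5 and O8-C1. C2-N3 drops to a single bond, and C5-C1 drops to a single bond. The methyl group stays on N3, the other methyl group stays on C1, the formyl group stays on C5, and the chlorinated ring stays on C2. The saddle point connecting the two sides is endo, with formyl as the reference group, and s-cis.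

The saddle point and the minima on both sides were optimised at B3LYP-D3(BJ)/def2-SVP. The other two levels, M06-2X/6-31G(d) and then ωB97X-D/def2-TZVP, are single points on those optimised structures. Open questions for later me: how high is the barrier at each of these three levels? How far apart do the values lie? What does the reaction energy come to at each of them?

For these notes, what follows is electronic energy at B3LYP-D3(BJ)/def2-SVP in the gas phase, with each barrier counted from the separated molecules, wherever nothing else is named.

Shifts get noted ahead of the barriers themselves. On the first single point, in electronic energy in the gas phase, the change from B3LYP-D3(BJ)/def2-SVP to M06-2X/6-31G(d)//B3LYP-D3(BJ)/def2-SVP moves the barrier, counted from the separated molecules, by 0.3 kcal/mol: the two values count as about the same. On the second single point, in electronic energy in the gas phase, the change from B3LYP-D3(BJ)/def2-SVP to ωB97X-D/def2-TZVP//B3LYP-D3(BJ)/def2-SVP raises the barrier, counted from the separated molecules, by 7.7 kcal/mol.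

Now the barriers, in that same order of levels, starting from the level of the optimisation. With the saddle point and the minima on both sides kept as optimised at B3LYP-D3(BJ)/def2-SVP, the barrier in electronic energy above the separated molecules in the gas phase comes to 2.9 kcal/mol at B3LYP-D3(BJ)/def2-SVP, 2.6 kcal/mol at M06-2X/6-31G(d) and 10.6 kcal/mol at ωB97X-D/def2-TZVP.

Next come the reaction energies, again level by level. Product against reactants, the calculation finds a reaction energy of -22.6 kcal/mol in electronic energy between the separate, relaxed molecules of the two sides at B3LYP-D3(BJ)/def2-SVP in the gas phase. The first single point carries a reaction energy of -34.6 kcal/mol in electronic energy between the separate, relaxed molecules of the two sides at M06-2X/6-31G(d)//B3LYP-D3(BJ)/def2-SVP in the gas phase. The second single point carries a reaction energy of -24.3 kcal/mol in electronic energy between the separate, relaxed molecules of the two sides at ωB97X-D/def2-TZVP//B3LYP-D3(BJ)/def2-SVP in the gas phase.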